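Start at the reactant end of the path, where every bond stands as drawn, and take nothing on trust. The reaction is `c1ccc([C:8]2=[CH:13][CH2:7][CH2:4][CH:5]=[CH:3]2)nc1.[CH:6]#[CH:9]>>c1ccc(-[c:8]2[cH:3][cH:5][cH:4][cH:7][cH:13]2)nc1.[CH2:6]=[CH2:9]`. As drawn, from left to right, this step is a transfer of two hydrogens from a cyclohexadiene to an alkyne, drawn as one step.

Check the atoms. The ring of `c1ccc([C:8]2=[CH:13][CH2:7][CH2:4][CH:5]=[CH:3]2)nc1` has six carbons, in the order C8, C13, C7, C4, C5, C3, and the pyridine ring is attached to C8. Its double bonds are drawn between C8 and C13 and between C5 and C3. C7 and C4 are neighbours, and each carries a named hydrogen: H7 on C7, H4 on C4. The partner `[CH:6]#[CH:9]` is two carbons, C6 and C9, joined by a triple bond. On the right of the arrow the six ring carbons make the benzene ring of `[cH:4]1[cH:5][cH:3][c:8](-c2ccccn2)[cH:13][cH:7]1`, and C6 and C9 stand in `[CH2:6]=[CH2:9]` with a double bond between them. H7 has moved to C6 and H4 to C9. Two bonds therefore form, H7-C6 and H4-C9, and two break, H7-C7 and C4-H4.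

That much the drawing gives; the rest has to come from the calculation. Here the level is B3LYP-D3(BJ)/def2-SVP in the gas phase, energies are told in electronic energy and a barrier is measured from the complex of the two partners, save where something else is named. For the bonds, by bond order is meant the Wiberg bond order in the IAO basis, by charge the IAO charge.

Where on the way does the transition state lie? 49% of the stretch of the path in which the bonds change lies before the transition state. What do H7-C6, H4-C9, H7-C7 and C4-H4 look like at the crest? 49% into the stretch of the path in which the bonds change, the electronic energy at B3LYP-D3(BJ)/def2-SVP in the gas phase stands at 26.3 kcal/mol above the complex of the two partners; H7-C6 is 1.50 Å long (bond order 0.32), H4-C9 is 1.53 Å long (0.30), H7-C7 is 1.26 Å long (0.60), C4-H4 is 1.24 Å long (0.62).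

How high is that crest? The calculation finds a 26.3 kcal/mol barrier in electronic energy above the complex of the two partners at B3LYP-D3(BJ)/def2-SVP in the gas phase. Beside it stands a 36.3 kcal/mol barrier in electronic energy above the complex of the two partners at ωB97M-V/def2-TZVP//B3LYP-D3(BJ)/def2-SVP in the gas phase.

Do the two hydrogens leave C7 and C4 one after the other, or as a pair? Along the path H7-C7 and C4-H4 change together. And do their arrivals at C6 and C9 part company? Along the path H7-C6 and H4-C9 change together. Does any of the four bonds stand ahead of the others at the transition state? H7-C6, H4-C9, H7-C7 and C4-H4 are about equally far along at the transition state. How much of their change in bond order have the four made by then? The four forming and breaking bonds have made 34% of their change in bond order at the transition state, on average: by that measure (under 40% early, over 60% late) it is early; where it lies on the way, in per cent of the stretch, is another measure.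

Past the crest, how firmly are the former H7 and H4 held by C6 and C9, and what remains of their old bonds to C7 and C4? 100% into the stretch of the path in which the bonds change, the electronic energy at B3LYP-D3(BJ)/def2-SVP in the gas phase stands at 34.6 kcal/mol below the complex of the two partners; H7-C6 is 1.08 Å long (bond order 0.90), H4-C9 is 1.08 Å long (0.90), H7-C7 is 1.87 Å long (0.05), C4-H4 is 1.87 Å long (0.05). From the point at 100% of that stretch the energy has 21.1 kcal/mol yet to fall to the minimum at the product end of the path. The calculation gives a reaction energy that comes to -55.7 kcal/mol in electronic energy between the minima at the two ends of the path at B3LYP-D3(BJ)/def2-SVP in the gas phase.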